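A: In `C/[N:1]=[CH:2]\C.N[CH:5]=[O:3]>>C[N:1]1[C@H:5](N)[O:3][C@H:2]1C`, which bonds change, and how far does the barrier of such a step depend on the kind of calculation behind it?

B: What changes in this step is this: a carbon-nitrogen bond forms, a carbon-oxygen bond forms, a carbon-nitrogen double bond becomes a single bond and a carbon-oxygen double bond becomes a single bond; the class of this step holds steps that start from two molecules, taken from a public data set and computed anew, that share one pattern of such changes with it. In the steps of one class the same bonds change and the same ones share an atom; the members have at most 9 non-hydrogen atoms.

By label, N1-C5 and C2-O3 are the two new bonds to make, and each joins one molecule to the other. C2-N1 and C5-O3 are drawn as double bonds in the reactants, and each drops to a single bond. One reactant, `C/[CH:2]=[N:1]\C`, is an imine: N1 bears a methyl group, and C2 bears a methyl group and one hydrogen. The other reactant, `N[CH:5]=[O:3]`, is formamide: C5 bears an amino group and one hydrogen, and O3 is its carbonyl oxygen. At the saddle point the reacting atoms N1, C2, O3 and C5 form a ring of four atoms. The product, `C[C@@H:2]1[O:3][C@@H:5](N)[N:1]1C`, is an oxazetidine, a saturated four-membered ring in which O3 stands between C2 and C5, and N1, still bearing its methyl group, is bonded to both of these carbons. C2 and C5 are each drawn as a stereocentre, and each is now bonded to both ring heteroatoms.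

Both barriers are electronic energies in the gas phase, counted from the separated molecules, on geometries from B3LYP-D3(BJ)/def2-SVP. At M06-2X/def2-TZVP this step's barrier is 48.2 kcal/mol, at ωB97M-V/def2-TZVP 47.3 kcal/mol: a move by -0.9 kcal/mol. Its class, 88 steps computed alike, has a median of -1.5 kcal/mol for that change, with eight of ten from -2.3 kcal/mol to -0.9 kcal/mol: this step lies at the upper edge of that span. Add the class's median to a barrier at M06-2X/def2-TZVP: in eight of ten or more of these steps the sum lay within 0.8 kcal/mol of the barrier at ωB97M-V/def2-TZVP; on a next step of the class allow for as much. With nothing added this step's barriers at M06-2X/def2-TZVP and at ωB97M-V/def2-TZVP lie 0.9 kcal/mol apart; with the median added the sum reads 46.7 kcal/mol and misses by 0.6 kcal/mol: within the allowance. The 88 steps counted include this step.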